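The step as drawn is `CC/[CH:8]=[N+:2](/C)[CH2-:6].CO[C:7](C)=[CH2:1]>>CC[C@H:8]1[N:2](C)[CH2:6][C@:7](C)(OC)[CH2:1]1`. In the first reactant, `CC/[CH:8]=[N+:2](/C)[CH2-:6]`, C8 carries an ethyl group and a hydrogen, N2 carries a methyl group and the formal positive charge, and C6 is a methylene end with the formal negative charge. In the second reactant, `CO[C:7](C)=[CH2:1]`, C7 carries a methoxy group and a methyl group, and C1 is an unsubstituted methylene end. The step drawn here, read from left to right, is a 1,3-dipolar cycloaddition of an azomethine ylide to an alkene. Two bonds form, C8-C1 and C6-C7, so a ring of five atoms closes. C8-N2 drops to a single bond, and C1-C7 drops to a single bond. The product `CC[C@H:8]1[N:2](C)[CH2:6][C@:7](C)(OC)[CH2:1]1` keeps the ethyl group on C8 and the methyl group on N2, and the ring atom C7 holds the methoxy and methyl groups.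

At the saddle point the reacting atoms form a ring of five atoms, and the shape is exo. Endo and exo go by the alkene's methyl group here, and not by its ether group. The saddle point and the minima on both sides were optimised at B3LYP-D3(BJ)/def2-SVP, and every other level is a single point on those geometries. The level is B3LYP-D3(BJ)/def2-SVP in the gas phase, the energies are given in electronic energy and a barrier is counted from the separated molecules, unless something else is named. How high is the barrier to this saddle point, and how far does the number differ from level to level? What does the reaction energy come to at each level?

The first comparison keeps the basis set and changes the functional: set against B3LYP-D3(BJ)/def2-SVP, PBE0-D3(BJ)/def2-SVP//B3LYP-D3(BJ)/def2-SVP moves the barrier, counted from the separated molecules, by 0.1 kcal/mol: the two values count as about the same; both barriers are in electronic energy in the gas phase. Two further levels share one functional and differ in basis set. Set against B3LYP-D3(BJ)/def2-SVP, ωB97X-D/6-311+G(d,p)//B3LYP-D3(BJ)/def2-SVP raises the barrier, counted from the separated molecules, by 3.8 kcal/mol; both barriers are in electronic energy in the gas phase. Set against B3LYP-D3(BJ)/def2-SVP, ωB97X-D/def2-TZVP//B3LYP-D3(BJ)/def2-SVP raises the barrier, counted from the separated molecules, by 5.8 kcal/mol; both barriers are in electronic energy in the gas phase.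

What, then, are the barriers themselves? On the geometries optimised at B3LYP-D3(BJ)/def2-SVP, the saddle point's and those of the minima on both sides, the barrier in electronic energy above the separated molecules in the gas phase comes to 5.4 kcal/mol at B3LYP-D3(BJ)/def2-SVP, 5.3 kcal/mol at PBE0-D3(BJ)/def2-SVP, 9.2 kcal/mol at ωB97X-D/6-311+G(d,p) and 11.2 kcal/mol at ωB97X-D/def2-TZVP.

The last question concerns the two ends of the step, the separated reactants and the product. The calculation gives a reaction energy that comes to -60.7 kcal/mol in electronic energy between the separate, relaxed molecules of the two sides at B3LYP-D3(BJ)/def2-SVP in the gas phase. Beside it stands a reaction energy that comes to -69.7 kcal/mol in electronic energy between the separate, relaxed molecules of the two sides at PBE0-D3(BJ)/def2-SVP//B3LYP-D3(BJ)/def2-SVP in the gas phase. The two remaining levels give a reaction energy that comes to -66.8 kcal/mol in electronic energy between the separate, relaxed molecules of the two sides at ωB97X-D/6-311+G(d,p)//B3LYP-D3(BJ)/def2-SVP in the gas phase and a reaction energy that comes to -63.9 kcal/mol in electronic energy between the separate, relaxed molecules of the two sides at ωB97X-D/def2-TZVP//B3LYP-D3(BJ)/def2-SVP in the gas phase.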